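`C[n:8]1[n:1][n:2][c:5](-c2ccccc2C2CCC2)[n:3]1`

Two groups sit on the reacting ring as drawn: a methyl group on N8 and, on C5, a phenyl ring whose carbon next to the point of attachment bears a cyclobutyl group. N1, N2 and N3 carry no substituent. With its labels, the step is drawn as `C[n:8]1[n:1][n:2][c:5](-c2ccccc2C2CCC2)[n:3]1>>C[N-:8][N+:3]#[C:5]c1ccccc1C1CCC1.[N:1]#[N:2]`. As drawn, from left to right, this step is a loss of dinitrogen from a 2-substituted tetrazole to a nitrile imine.

The reactant is a neutral five-membered ring of four nitrogens and one carbon, with the atoms in the sequence N8, N1, N2, C5, N3. N3 is the one ring atom bonded to both C5 and N8, and N1 and N2 are the adjacent pair on the opposite side of the ring. Two ring bonds break, C5-N2 and N8-N1, and no new bond between atoms appears in the drawing. Those two cuts separate the ring into two pieces. N1 and N2 make up the dinitrogen molecule, in which N1-N2 is drawn as a triple bond. The other product is an open chain of three heavy atoms, C5, N3 and N8, with N3 in the middle. C5-N3 is drawn as a triple bond in that chain. N3 bears a formal positive charge and N8 a formal negative charge, and these two charges cancel, which leaves that product neutral overall, as the reactant is.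

One level serves throughout, B3LYP-D3(BJ)/def2-SVP, and the energies are electronic; the zero of every barrier is the reactant at its lowest located minimum; nothing was optimised in a solvent model: the gas-phase geometries are kept, and the energy in such a model is computed on them as they are. For this step a barrier of 42.2 kcal/mol in the gas phase stands beside one of 45.0 kcal/mol in a conductor-like polarizable continuum model of acetonitrile, a shift of +2.8 kcal/mol with the change of medium. With 274 steps of this class counted, the median shift of the barrier is +3.0 kcal/mol; eight of ten lie between +1.0 kcal/mol and +3.6 kcal/mol; this step belongs to those counted and lies within that span. For a further step that belongs to this class, to get the barrier in the conductor-like model of acetonitrile, add 3.0 kcal/mol to the one in the gas phase, the margin being 2.0 kcal/mol (so far does the span reach from its median); the margin is as wide as the shift scatters in the class and says nothing of a model's accuracy; with 2.0 kcal/mol of margin on 3.0 kcal/mol, eight cases of ten share the sign of the shift, while its size runs from +1.0 kcal/mol to +3.6 kcal/mol. Worked through for this step, 42.2 kcal/mol plus 3.0 kcal/mol equals 45.2 kcal/mol, and the calculation in the conductor-like model of acetonitrile has 45.0 kcal/mol, and that leaves 0.2 kcal/mol, inside the margin; the barrier in the gas phase, left as it is, lies 2.8 kcal/mol from the value computed in the conductor-like model of acetonitrile.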